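What has to be made and broken in `COC[C@:5]1(C)[CH2:6][C:7](=O)[O:1]1>>COC[C:5](C)=[O:1].O=[C:7]=[CH2:6]`?

As drawn, from left to right, this step is a [2+2] cycloreversion of a beta-lactone to a ketene and a carbonyl compound. C6-C5 and O1-C7 are the two bonds that break, and no bond forms between atoms that were apart. On the left stands one molecule, `COC[C@:5]1(C)[CH2:6][C:7](=O)[O:1]1`, a beta-lactone with a four-membered ring. Its ring runs from O1 to C5, on to C6 and C7, and back to O1. C7 is the carbonyl carbon of the lactone, with its exocyclic oxygen, and C6 is a methylene group. C5 carries a methyl group and a methoxymethyl group and is drawn as a stereocentre. On the right stand two molecules. One is the ketone `COC[C:5](C)=[O:1]`, methoxyacetone, whose carbonyl group is made up of C5 and O1. The other is the ketene `[CH2:6]=[C:7]=O`, with C6 as its methylene end and C7 as its central carbon. C5-O1 rises to a double bond. C6-C7 rises to a double bond.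

By reaction energy is meant the difference between the separate, relaxed molecules of the two sides; both levels are run on one set of geometries, from B3LYP-D3(BJ)/def2-SVP; all energies are electronic energies in the gas phase. From B3LYP-D3(BJ)/def2-SVP to B3LYP-D3(BJ)/def2-TZVP this step's reaction energy goes from 30.5 kcal/mol to 23.5 kcal/mol; the shift is -7.0 kcal/mol. In this class, with 167 steps counted, the same change of level shifts the reaction energy by -5.9 kcal/mol in the median, by -7.3 kcal/mol to -5.4 kcal/mol in eight of ten; this step is among those counted and lies inside that span. As to a further step of the class, take 5.9 kcal/mol off its reaction energy at B3LYP-D3(BJ)/def2-SVP to estimate the one at B3LYP-D3(BJ)/def2-TZVP, give or take 1.4 kcal/mol (how far that span reaches from its median); that margin is on the change of level alone. Worked on this step, 30.5 kcal/mol less 5.9 kcal/mol makes 24.6 kcal/mol; at B3LYP-D3(BJ)/def2-TZVP the calculation gives 23.5 kcal/mol; the two values lie 1.1 kcal/mol apart, inside the margin.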